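Which groups sit on the reacting atoms? One molecule is `COC(=O)[N-:6]/[N+:8](C)=[N:2]/C`, a chain of three nitrogens. N6 at one end carries the ester group and a formal negative charge. N8 in the middle carries a methyl group and a formal positive charge, and N2 at the other end carries a methyl group. The other molecule is `CO[C:3]#[CH:9]`, an alkyne in which C3 bears the methoxy group and C9 bears a hydrogen.

Which bonds can form? Each end of the chain can bond to either alkyne carbon, so a five-membered ring can close in two ways. Path 1 is `COC(=O)[N-:6]/[N+:8](C)=[N:2]/C.CO[C:3]#[CH:9]>>COC(=O)[N:6]1[N:8](C)[N:2](C)[CH:9]=[C:3]1OC`: N2-C9 forms and N6-C3 forms. Path 2 is `COC(=O)[N-:6]/[N+:8](C)=[N:2]/C.CO[C:3]#[CH:9]>>COC(=O)[N:6]1[N:8](C)[N:2](C)[C:3](OC)=[CH:9]1`: N2-C3 forms and N6-C9 forms. On both paths N2-N8 drops to a single bond, and the triple bond of the alkyne becomes the double bond of the ring. The product of path 1, `COC(=O)[N:6]1[C:3](OC)=[CH:9][N:2](C)[N:8]1C`, has the methoxy-bearing carbon bonded to the ester-bearing N6. The product of path 2, `COC(=O)[N:6]1[CH:9]=[C:3](OC)[N:2](C)[N:8]1C`, has that carbon bonded to the methyl-bearing N2.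

What would the structures alone lead one to expect? The forecaster reasoned that the methoxy oxygen would push charge onto C9. The forecaster thought that the ester group would drain charge from N6. C9 should then be the nucleophilic end of the alkyne, and the forecaster took N6 for the electrophilic end of the chain, which is probably a mistake, as that end is more likely N2. On the forecaster's premise, path 2 would join the two matched ends. Path 1 should then pair the nucleophilic carbon with the supposedly nucleophilic nitrogen. The forecaster argued that this mismatch would raise its barrier. The forecaster reasoned that path 1 would also force the ester and methoxy groups side by side. The forecaster expected that path 2 would have the lower barrier. The forecaster also expected a definite margin between the two barriers.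

Barriers are counted from the separated molecules; unless something else is named they are given in electronic energy, in the gas phase, at ωB97M-V/def2-TZVP//B3LYP-D3(BJ)/def2-SVP. On the ordering of the two paths, the blind forecast that path 2 would have the lower barrier holds: the barrier in electronic energy above the separated molecules at ωB97M-V/def2-TZVP//B3LYP-D3(BJ)/def2-SVP in the gas phase on path 2, 12.0 kcal/mol, is lower than that on path 1, 14.8 kcal/mol. The blind forecast of 3.5 kcal/mol for the gap by which path 2 would lie below the other, both barriers taken in electronic energy above the separated molecules at ωB97M-V/def2-TZVP//B3LYP-D3(BJ)/def2-SVP in the gas phase, came out 0.7 kcal/mol too large, which counts as a hit.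

How far have the new bonds come at each transition state? The bond orders are of Wiberg's kind, in the IAO basis, at B3LYP-D3(BJ)/def2-SVP. On path 1 the reacting atoms form a ring of five atoms, and the optimised structure has N2-C9 at 2.05 Å and N6-C3 at 2.38 Å at the transition state of path 1. On average the two forming bonds stand at 28% of their change in bond order. The same structure carries a synchronicity of 0.76 at the transition state of path 1.

What does the other orientation look like? In the calculation, path 2 has N2-C3 at 2.14 Å and N6-C9 at 2.20 Å at the transition state of path 2. On average the two forming bonds stand at 28% of their change in bond order. N2-C3 and N6-C9 are about equally far along at the transition state of path 2, and this structure carries a synchronicity of 0.98 at the transition state of path 2.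

What does the comparison of the two paths come to? Path 2 is favoured over path 1, of the paths computed, and the barrier in electronic energy above the separated molecules at ωB97M-V/def2-TZVP//B3LYP-D3(BJ)/def2-SVP in the gas phase of path 1 lies 2.8 kcal/mol above that of path 2.

Where do the two transition states stand on their paths? The transition state is early in both paths. The mean share of their change in bond order that the two forming bonds have made at the transition state of path 2, 28%, and that at the transition state of path 1, 28%, are about the same.

How evenly do the two forming bonds move on each path? The synchronicity at the transition state of path 2, 0.98, is larger than that at the transition state of path 1, 0.76.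

What separates the two ring products? Set side by side, the reaction energy in electronic energy between the separate, relaxed molecules of the two sides at ωB97M-V/def2-TZVP//B3LYP-D3(BJ)/def2-SVP in the gas phase on path 1, -69.7 kcal/mol, is higher than that on path 2, -73.1 kcal/mol.

How does the pair of barriers look with the method used for the geometries? The barrier in electronic energy above the separated molecules at B3LYP-D3(BJ)/def2-SVP in the gas phase on path 2, 5.4 kcal/mol, is lower than that on path 1, 6.5 kcal/mol.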